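`CC(C)O[c:4]1[n:8][n:11][cH:9][n:3][n:7]1.C[C:5]#[CH:10]`

Take C4-C10 and C9-C5: where do you make these bonds, and what do you break, in `CC(C)O[c:4]1[n:8][n:11][cH:9][n:3][n:7]1.C[C:5]#[CH:10]>>CC(C)O[C@@:4]12[N:8]=[N:11][C@@H:9]([N:3]=[N:7]1)[C:5](C)=[CH:10]2`? The step drawn here, read from left to right, is a Diels-Alder reaction of an azine with an alkyne. What stands on the left? One molecule is a six-membered ring with the carbons C4 and C9 opposite each other and the nitrogen pairs N8, N11 and N3, N7 between them. The other is propyne, whose triple bond joins C5 and C10. What sits at the reacting atoms? C4 carries an isopropoxy group through its oxygen and C9 a hydrogen; C5 carries the methyl group and C10 a hydrogen. On the right you have a single bicyclic molecule: C4 and C9 are its bridgeheads, linked by three bridges of two atoms each. C4-C10 and C9-C5 are the new bonds. The triple bond C10-C5 of the left side is a double bond on the right, in the carbon bridge. N8-N11 rises to a double bond, and so does N7-N3. C4-N8, C4-N7, N11-C9 and N3-C9 each drop to a single bond. Does any bond break outright? None does, as drawn. One set of geometries, optimised at B3LYP-D3(BJ)/def2-SVP, serves both levels; each reaction energy is taken between the separate, relaxed molecules of the two sides; electronic energies in the gas phase are used throughout. This step's reaction energy reads -31.6 kcal/mol at M06-2X/def2-TZVP and -34.7 kcal/mol at ωB97M-V/def2-TZVP; that is a shift of -3.1 kcal/mol. Among the 182 steps counted for this class, the same change of level shifts the reaction energy by -3.1 kcal/mol in the median, by -4.0 kcal/mol to -2.2 kcal/mol in eight of ten; among those counted, this step lies inside that span. As to a further step of the class, the reaction energy at ωB97M-V/def2-TZVP is estimated as the one at M06-2X/def2-TZVP less 3.1 kcal/mol, usually to within 0.9 kcal/mol, that span's farthest reach from its median; it is the shift's spread that the margin measures: how near either level comes to the true value is another matter. On this step -31.6 kcal/mol less 3.1 kcal/mol gives -34.7 kcal/mol, which is the value computed at ωB97M-V/def2-TZVP to the tenth; if the 3.1 kcal/mol is left out, the gap comes to 3.1 kcal/mol.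

How often such an estimate holds was counted on some computed cases of the class; for further cases it may hold less often.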